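The bonds to make and to break, with the labels as in this reaction: `FC(F)(F)/[CH:6]=[CH:3]/[CH:8]=[CH:7]/CCC/[CH:5]=[CH:2]/C(F)(F)F>>FC(F)(F)[C@@H:6]1[CH:3]=[CH:8][C@@H:7]2CCC[C@@H:5]2[C@H:2]1C(F)(F)F`. The step drawn here, read from left to right, is an intramolecular Diels-Alder reaction.

Two bonds form, C6-C2 and C7-C5. No bond breaks outright: what goes is double-bond character. C6-C3 drops to a single bond, C8-C7 drops to a single bond, and C2-C5 drops to a single bond, while C3-C8 rises to a double bond.

Now who is who in the reactant. It is one open chain with no ring anywhere, eleven carbons long if I count both trifluoromethyl carbons. The diene part is the four carbons C6, C3, C8 and C7: its double bonds are C6-C3 and C8-C7, and C3-C8 is the single bond between them. The dienophile part is the double bond C5-C2. All three double bonds are drawn trans. C6 carries one hydrogen and a trifluoromethyl group. C2 likewise carries one hydrogen and the second trifluoromethyl group. C3 and C8 carry one hydrogen each. C7 and C5 each carry one hydrogen, and a tether of three methylene groups links these two atoms.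

The product has two rings that share C7-C5. One is a six-membered carbon ring made of C6, C3, C8, C7, C5 and C2, with its one double bond at C3-C8. The other is a five-membered ring made of C7, C5 and the three methylene groups. C6, C2, C7 and C5 are all stereocentres as drawn, and each bears one hydrogen.

Both barriers are electronic energies in the gas phase, counted from the reactant at its lowest located minimum, on geometries from B3LYP-D3(BJ)/def2-SVP. From M06-2X/def2-TZVP to ωB97M-V/def2-TZVP this step's barrier goes from 30.2 kcal/mol to 30.2 kcal/mol: by 0.0 kcal/mol. Among the 329 steps of its class computed alike the median move is +0.2 kcal/mol; between -0.2 kcal/mol and +0.7 kcal/mol lie eight of ten: this step lies inside that span. A small median move, +0.2 kcal/mol: on a next step of this class computed alike allow for 0.5 kcal/mol around the barrier at M06-2X/def2-TZVP with the median added: so near the sum came to the barrier at ωB97M-V/def2-TZVP in eight of ten or more of these steps. On this step itself 30.2 kcal/mol with the median added gives 30.4 kcal/mol, 0.2 kcal/mol from the 30.2 kcal/mol at ωB97M-V/def2-TZVP: within that allowance.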